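Bonds to make and break in `O=[C:9]=[CH:3]/[CH:5]=[CH:7]\[CH:6]=[CH2:8]>>O=[C:9]1[CH2:8][CH:6]=[CH:7][CH:5]=[CH:3]1`: C9-C8 is the one new bond, and nothing breaks outright. Everything else is a change of order along the chain. C9-C3 drops to a single bond, C5-C7 drops to a single bond, and C6-C8 drops to a single bond. C3-C5 rises to a double bond, and C7-C6 rises to a double bond.

Bookkeeping, note to self: the open chain carries three carbon-carbon double bonds, C9-C3, C5-C7 and C6-C8, with C3-C5 and C7-C6 as the single links between them. The closed ring carries two double bonds, C3-C5 and C7-C6, plus the new single bond C9-C8. So three double bonds go in, and two double bonds and one new single bond come out.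

C9 is the ketene carbon. On the left of the arrow it has two double bonds, one to oxygen and one to C3. On the right it keeps the double bond to oxygen and holds two single bonds, to C3 and to C8. The carbon-oxygen bond is a spectator. C8 is the methylene end of the chain: it keeps both hydrogens and trades its double bond to C6 for two single bonds, to C6 and to C9. C3, C5, C7 and C6 carry one hydrogen each on both sides, so no hydrogen moves.

C5-C7 is drawn cis, with C3 and C6 on the same side of it. Joining C9 to C8 closes a ring of six carbons: C9, C3, C5, C7, C6, C8. Reading round the product, a cyclohexadienone, C9 carries the oxygen, C3 and C5 are doubly bonded, C7 and C6 are doubly bonded, and the methylene C8 links C6 back to C9.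

Energies are electronic, at B3LYP-D3(BJ)/def2-SVP; the barrier is counted from the minimum at the reactant end of the path; each number in a solvent rests on single points at the gas-phase geometries and is set against the gas phase; 0.5 kcal/mol or less counts as about the same. For this ring closure the calculation finds a barrier of 6.6 kcal/mol in the gas phase. For acetonitrile, the conductor-like model lowers the barrier by 0.2 kcal/mol; SMD lowers it by 0.4 kcal/mol: both count as about the same as in the gas phase. For toluene, the conductor-like model lowers the barrier by 0.1 kcal/mol; SMD lowers it by 0.4 kcal/mol: both count as about the same as in the gas phase. Acetonitrile and toluene leave the barrier about where the other does, 0.1 kcal/mol apart, both in the conductor-like model. Charges are IAO charges. The labelled atoms are the chain carbons C9, C3, C5, C7, C6 and C8 as drawn; C9-C8 forms between the two chain ends, and C3-C5, C7-C6, C9-C3, C5-C7 and C6-C8 change their bond order. Signs aside, the labelled atoms bear about as much charge at the transition state as at the reactant end of the path. In every 100 steps computed alike whose labelled atoms bear about as much charge, signs aside, at the transition state, acetonitrile in the conductor-like model lowers the barrier in 51, raises it in 16 and leaves it about the same in 33: this step belongs to the 33 with about the same barrier; in SMD acetonitrile leaves this step's barrier about the same.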